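Student: When somebody quotes a barrier for this ring closure, how far does the number depend on the level that produced it?

Tutor: Let us begin with the molecule itself, `[H]/[N:5]=[C:2](\C)[C:4](N)=[C:6](C)C`. N5 is an imine nitrogen that bears one hydrogen, and it is doubly bonded to C2. C2 carries a methyl group and is singly bonded to C4. C4 carries an amino group and is doubly bonded to C6, which holds two methyl groups. The four labelled atoms make a chain that runs N5, C2, C4, C6, with a double bond at each end.

Now look at `C[C:6]1(C)[NH:5][C:2](C)=[C:4]1N`. N5 and C6 are joined there, so the C6-N5 bond forms and the chain becomes a ring. C4-C6 drops to a single bond, C4-C2 rises to a double bond, and C2-N5 drops to a single bond. N5 keeps its hydrogen, and every methyl group and the amino group stay where they were. At the saddle point the reacting atoms form a ring of four atoms.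

What does it cost to bring N5 and C6 into contact, and what does each level say about that cost? Before any energy, a word on conventions: what follows is electronic energy at B3LYP-D3(BJ)/def2-SVP in the gas phase wherever nothing else is named, with each barrier counted from the minimum at the reactant end of the path. The saddle point and the minima on both sides were optimised at that level, and every other level is a single point on those geometries.

For the geometry's own level the calculation gives a barrier of 44.7 kcal/mol in electronic energy above the minimum at the reactant end of the path at B3LYP-D3(BJ)/def2-SVP in the gas phase. Where does the product lie relative to the open chain? The same calculation gives a reaction energy of 14.6 kcal/mol in electronic energy between the minima at the two ends of the path at B3LYP-D3(BJ)/def2-SVP in the gas phase.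

Next we change the functional and the basis set. The calculation then gives a barrier of 47.4 kcal/mol in electronic energy above the minimum at the reactant end of the path at M06-2X/def2-TZVP//B3LYP-D3(BJ)/def2-SVP in the gas phase. Against the starting value, going from B3LYP-D3(BJ)/def2-SVP to M06-2X/def2-TZVP//B3LYP-D3(BJ)/def2-SVP, in electronic energy in the gas phase, raises the barrier, counted from the minimum at the reactant end of the path, by 2.7 kcal/mol. For the product end it gives a reaction energy of 13.1 kcal/mol in electronic energy between the minima at the two ends of the path at M06-2X/def2-TZVP//B3LYP-D3(BJ)/def2-SVP in the gas phase.

Now the third functional. Here the calculation gives a barrier of 45.5 kcal/mol in electronic energy above the minimum at the reactant end of the path at ωB97M-V/def2-TZVP//B3LYP-D3(BJ)/def2-SVP in the gas phase, and alongside it a reaction energy of 12.3 kcal/mol in electronic energy between the minima at the two ends of the path at ωB97M-V/def2-TZVP//B3LYP-D3(BJ)/def2-SVP in the gas phase. As for the shift, going from B3LYP-D3(BJ)/def2-SVP to ωB97M-V/def2-TZVP//B3LYP-D3(BJ)/def2-SVP, in electronic energy in the gas phase, moves the barrier, counted from the minimum at the reactant end of the path, by 0.8 kcal/mol, which counts as about the same.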